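A: Start with the drawing of `[CH:5]1=[CH:9][C@@H:7]2O[C@H:2]1[CH:4]=[C:3]2c1ccoc1`. It is a cage with one oxygen bridging C2 and C7, and each of those two carbons carries one hydrogen. The cage has two carbon-carbon double bonds, C3-C4 and C5-C9. A furan ring hangs on C3, while C4, C5 and C9 each carry a hydrogen.

B: Which bonds can go?

A: C2 and C7 are each joined to both double bonds, so the cage can open on either side. Path 1 breaks C7-C3 and C2-C4: `c1cc([C:3]2=[CH:4][C@@H:2]3O[C@H:7]2[CH:9]=[CH:5]3)co1>>o1[cH:7][cH:9][cH:5][cH:2]1.c1cc([C:3]#[CH:4])co1`. Path 2 breaks C7-C9 and C2-C5: `c1cc([C:3]2=[CH:4][C@@H:2]3O[C@H:7]2[CH:9]=[CH:5]3)co1>>[CH:5]#[CH:9].c1cc(-[c:3]2[cH:7]o[cH:2][cH:4]2)co1`.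

B: What comes out on each side?

A: Path 1 gives `c1ccoc1` and the alkyne `[CH:4]#[C:3]c1ccoc1`, which still carries the ring that stood on C3. Path 2 gives the bare alkyne `C#C` and `c1cc(-[c:3]2[cH:4][cH:2]o[cH:7]2)co1`, two furan rings joined through C3.

B: And what stays in place?

A: The oxygen stays on C2 and C7 on both paths. On path 1 the new furan ring holds C2, C5, C9, C7 and the oxygen. On path 2 it holds C2, C4, C3, C7 and the oxygen.

B: So the two sides of the cage differ by the ring on C3. What would one expect from that?

A: The forecaster reasoned that a ring on a carbon whose bond stretches would stabilise the developing electron deficiency or unpaired density. The forecaster thought that this help would reach C3 on path 1 and that the alkyne released there would keep the conjugation. On path 2 the ring should offer little help to the stretching bonds at C5 and C9, and the bare alkyne would gain no relief. The forecaster expected that path 1 would have the lower barrier. What follows is electronic energy at ωB97M-V/def2-TZVP on geometries from B3LYP-D3(BJ)/def2-SVP in the gas phase wherever nothing else is named, with each barrier counted from the reactant at its lowest located minimum. The blind forecast that path 1 would have the lower barrier does not hold: the barrier in electronic energy above the reactant at its lowest located minimum at ωB97M-V/def2-TZVP//B3LYP-D3(BJ)/def2-SVP in the gas phase on path 2, 42.9 kcal/mol, and that on path 1, 42.6 kcal/mol, are about the same.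

B: What do the two saddle points look like?

A: C2-C4 at the transition state of path 1, 2.03 Å, is shorter than C7-C3, 2.28 Å. On the other side of the cage, C7-C9 at the transition state of path 2, 2.10 Å, is shorter than C2-C5, 2.22 Å.

B: Put the two barriers side by side for me.

A: The barrier in electronic energy above the reactant at its lowest located minimum at ωB97M-V/def2-TZVP//B3LYP-D3(BJ)/def2-SVP in the gas phase of path 1 and that of path 2 lie 0.3 kcal/mol apart, which counts as about the same. Path 1 and path 2 lie too close to name a winner.

B: How do the two transition states compare in position and in charge at the bridging carbons?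

A: By bond order is meant the Wiberg bond order in the IAO basis, by charge the IAO charge, at B3LYP-D3(BJ)/def2-SVP. The transition state is central in both paths. The two paths are about the same in the charge on C7 and the charge on C2, all at the transition state.

B: Where do the charges part, then?

A: Look at the carbons that leave as the alkyne. One alkyne unit has C4 with a charge of -0.22 e at the transition state of path 1 and C3 with a charge of -0.06 e. The other has C5 with a charge of -0.23 e at the transition state of path 2 and C9 with a charge of -0.21 e.

B: And the products, once they are apart?

A: The reaction energy in electronic energy between the separate, relaxed molecules of the two sides at ωB97M-V/def2-TZVP//B3LYP-D3(BJ)/def2-SVP in the gas phase on path 2, 17.1 kcal/mol, is higher than that on path 1, 14.5 kcal/mol.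

B: And the barriers at the level of the geometries?

A: The barrier in electronic energy above the reactant at its lowest located minimum at B3LYP-D3(BJ)/def2-SVP in the gas phase on path 2, 38.1 kcal/mol, is higher than that on path 1, 37.0 kcal/mol.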